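The step as drawn, `C/[N+:5]([CH2-:3])=[CH:4]\C#N.NC(=O)[CH:6]=[CH2:7]>>C[N:5]1[CH2:3][CH2:7][C@@H:6](C(N)=O)[C@@H:4]1C#N`, carries a cyano group on C4, a methyl group on N5 and a carbamoyl group on C6. The step drawn here, read from left to right, is a 1,3-dipolar cycloaddition of an azomethine ylide to an alkene. On the left stand two separate molecules. In the azomethine ylide, N5 bears a formal positive charge and is double-bonded to C4, which also holds one hydrogen; C3, the methylene end on N5, bears a formal negative charge. In the alkene, C6 holds one hydrogen and C7 is a methylene end with two. On the right stands one molecule with no formal charges. It is a saturated ring of five atoms, four carbons and one nitrogen. Two bonds form: C4-C6 and C3-C7. C6-C7 drops to a single bond. The double bond between N5 and C4 appears as a single bond on the product side. In the product, C4 and C6 are ring carbons that each hold one hydrogen and are drawn with a defined configuration, while C3 and C7 each hold two hydrogens. One set of geometries, optimised at B3LYP-D3(BJ)/def2-SVP, serves both levels; by reaction energy is meant the difference between the separate, relaxed molecules of the two sides; the energies are electronic, in the gas phase. For this step the calculation gives a reaction energy of -59.6 kcal/mol at B3LYP-D3(BJ)/def2-SVP and of -52.6 kcal/mol at B3LYP-D3(BJ)/def2-TZVP: a shift of +7.0 kcal/mol. In this class, with 449 steps counted, the median shift is +6.7 kcal/mol and eight of ten fall between +5.9 kcal/mol and +8.0 kcal/mol; this step, one of those counted, lies inside that span. For a further step in this class, the estimate of the reaction energy at B3LYP-D3(BJ)/def2-TZVP is the value at B3LYP-D3(BJ)/def2-SVP plus 6.7 kcal/mol; the margin is 1.3 kcal/mol (how far the span above reaches from its median); that margin is on the change of level alone. This step by the rule: -59.6 kcal/mol plus 6.7 kcal/mol comes to -52.9 kcal/mol; at B3LYP-D3(BJ)/def2-TZVP the calculation gives -52.6 kcal/mol; the difference, 0.3 kcal/mol, is inside the margin. This step's reaction energy is better taken from ωB97M-V/def2-TZVP, which on the same geometries gives -66.3 kcal/mol.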